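In the step below, which of the new ring bonds is the shorter at the transition state?

The step as drawn is `n1cc(sc1NC(=O)c1ccc(S(=O)(=O)NC[C:2]#[CH:8])cc1)Cc1cc(OC)ccc1.[N-:7]=[N+:6]=[N:9]Cc1ccc(cc1)F>>Fc1ccc(C[n:9]2[c:2](CNS(=O)(c3ccc(C(=O)Nc4sc(cn4)Cc4cc(ccc4)OC)cc3)=O)[cH:8][n:7][n:6]2)cc1`.

The reaction is a cycloaddition of an azide to a terminal alkyne that gives the 1,5-triazole.

In the substrate, C2 and C8 are the two carbons of the triple bond: C8 bears a hydrogen, and C2 bears the methylene group attached to the sulfonamide nitrogen. In the fluorobenzyl azide, N9 bears the methylene group of the fluorobenzyl unit, N6 carries a formal positive charge and N7, the terminal nitrogen, a formal negative one. C8-N7 forms and C2-N9 forms, and a ring closes through C2, C8, N7, N6 and N9. In the product, C2 and N9 are bonded neighbours in that ring, each with its methylene group.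

How high does this saddle point stand, and what energy does the whole step carry?

The origin of both geometries and energies is OrbMol v2 (a neural network potential). The potential mimics ωB97M-V/def2-TZVPD. A small network trained on similar steps at the potential's target DFT level corrected both geometries and energies.

How far apart are the atoms of each new bond at the saddle point? C8-N7 at the saddle point, 2.03 Å, is shorter than C2-N9, 2.21 Å.

Throughout, GFN2-xTB supplied charges and Wiberg bond orders. What bond orders go with these distances? The optimised structure has C8-N7 with a bond order of 0.33 in the transition state and C2-N9 with a bond order of 0.23.

The reactants also contain C8-C2, drawn as a triple bond, and N6-N7, drawn as a double bond. What do these two look like at the saddle point? The calculation finds C8-C2 with a bond order of 2.55 at the saddle and N6-N7 with a bond order of 2.01.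

Which of the reactants gives up charge in this structure? The substrate has given up electron density at the transition state, and the fluorobenzyl azide has taken up electron density at the saddle point.

Here, counting starts at the complex of the two partners, in gas-phase electronic energy.

The computation returns a 25.2 kcal/mol barrier for this step. Only one starting arrangement and conformer of the partners was followed.

The step as a whole carries a -67.7 kcal/mol reaction energy, between the two end minima. A hydrogen bond that is not drawn joins a hydrogen on nitrogen of the substrate to N9 at the start.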